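Student: How much does the barrier of this step move when I change the level of theory?

Let us start from the structures. The reactant is `N[C:2](N)=[CH:5]C[C:3](=O)[OH:9]`. C2 carries two amino groups and is joined to C5 by a double bond. C5 bears one hydrogen and is linked through a methylene group to C3. C3 is the carbon of a carboxylic acid group, and O9 is the oxygen of its hydroxyl group. The product is `N[C:2](N)([OH:9])[C@@H:5]1C[C:3]1=O`. There, O9 sits on C2 next to the two amino groups, while C3 keeps its carbonyl oxygen and is now bonded to C5.

Reading one drawing against the other tells which bonds must change. C3-C5 forms, and with the methylene group between these two carbons a three-membered ring closes in the product. C2-O9 forms, and C3-O9 breaks, so the hydroxyl group moves from the acid carbon to the carbon with the amino groups. C2-C5 drops to a single bond. At the saddle point the reacting atoms C2, C5, C3 and O9 form a ring of four atoms.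

The saddle point and the minima on both sides of it were optimised at B3LYP-D3(BJ)/def2-SVP. The other two levels are single points on those geometries. That leaves your question in two parts. How does the barrier respond when the level changes? And how high is it at each level?

A word on conventions comes before any energy: unless something else is named, an energy here is an electronic energy at B3LYP-D3(BJ)/def2-SVP in the gas phase, and a barrier is counted from the minimum at the reactant end of the path.

Now the shifts, one level after the other. According to the calculation, going from B3LYP-D3(BJ)/def2-SVP to M06-2X/def2-TZVP//B3LYP-D3(BJ)/def2-SVP, in electronic energy in the gas phase, raises the barrier, counted from the minimum at the reactant end of the path, by 3.1 kcal/mol. For the remaining level, going from B3LYP-D3(BJ)/def2-SVP to ωB97M-V/def2-TZVP//B3LYP-D3(BJ)/def2-SVP, in electronic energy in the gas phase, moves the barrier, counted from the minimum at the reactant end of the path, by 0.5 kcal/mol, which counts as about the same.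

With the shifts in hand, we can turn to the barriers themselves, in the same order of levels: on the geometries optimised at B3LYP-D3(BJ)/def2-SVP, the saddle point's and those of the minima on both sides, the barrier in electronic energy above the minimum at the reactant end of the path in the gas phase comes to 69.1 kcal/mol at B3LYP-D3(BJ)/def2-SVP, 72.2 kcal/mol at M06-2X/def2-TZVP and 69.5 kcal/mol at ωB97M-V/def2-TZVP.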